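Look at the step as drawn, `[N-:3]=[N+:1]=[O:2].CC[C:5]#[C:7]C(C)=O>>CC[c:5]1[o:2][n:1][n:3][c:7]1C(C)=O`: what sits on the reacting atoms? C5 carries an ethyl group, and C7 carries an acetyl group, whose carbonyl carbon is bonded straight to C7. The step drawn here, read from left to right, is a 1,3-dipolar cycloaddition of nitrous oxide to an alkyne.

What are the molecules? On the left you have nitrous oxide, `[N-:3]=[N+:1]=[O:2]`, an open chain of three atoms with N1 in the middle, a formal plus charge on N1 and a formal minus charge on N3. Beside it stands the alkyne `CC[C:5]#[C:7]C(C)=O`, with its triple bond between C5 and C7. On the right you have one molecule, `CC[c:5]1[o:2][n:1][n:3][c:7]1C(C)=O`, built on a five-membered ring of O2, N1, N3, C7 and C5, and it carries no formal charges. Which bonds are new? Two bonds form: O2-C5 at the carbon with the ethyl group, and N3-C7 at the carbon with the acetyl group. And which are gone? No pair of atoms joined on the left is parted on the right. C5-C7 is drawn triple on the left, O2-N1 and N1-N3 are drawn double there, and all three are ring bonds on the right.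

By reaction energy is meant the difference between the separate, relaxed molecules of the two sides; the two levels differ in how the energy is computed, not in the structures: the geometries are those of B3LYP-D3(BJ)/def2-SVP; electronic energies in the gas phase are used throughout. At B3LYP-D3(BJ)/def2-SVP this step's reaction energy is -50.7 kcal/mol; at B3LYP-D3(BJ)/def2-TZVP it is -44.2 kcal/mol, a shift of +6.5 kcal/mol. Among the 56 steps counted for this class, the shift has a median of +5.8 kcal/mol, eight of ten from +5.3 kcal/mol to +6.7 kcal/mol; among those counted, this step lies inside that span. Given a further step of the class, add 5.8 kcal/mol to its reaction energy at B3LYP-D3(BJ)/def2-SVP to estimate the one at B3LYP-D3(BJ)/def2-TZVP; 0.9 kcal/mol is the margin, as far as that span reaches from the median; the margin tells how well the one level can stand in for the other in this class, not how accurate either is. For this step the rule yields -50.7 kcal/mol plus 5.8 kcal/mol, that is -44.9 kcal/mol; at B3LYP-D3(BJ)/def2-TZVP the calculation gives -44.2 kcal/mol; the two values lie 0.7 kcal/mol apart, inside the margin.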